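Question: how does `CCOCC=O` break apart into `C=C` and two molecules of `C=O`, where on the path does the transition state lie, and how high is the barrier?

Begin at the reactant end, with every bond as drawn in `O=[CH:8][CH2:2][O:6][CH2:3][CH3:1]`. The chain runs from the aldehyde carbon C8 through the methylene C2 to the ether oxygen O6, then through the methylene C3 to the methyl carbon C1, which carries H1. Written as a whole, the change is `O=[CH:8][CH2:2][O:6][CH2:3][CH3:1]>>[CH2:1]=[CH2:3].O=[CH2:8].[O:6]=[CH2:2]`. Four bonds are made or lost. C8-H1 forms. C1-H1 breaks. C3-O6 breaks. C2-C8 breaks. Two bonds that are drawn single in the reactant are drawn double in the products: C1-C3 rises to a double bond in the alkene, and O6-C2 rises to a double bond in one of the two aldehyde fragments. The other aldehyde fragment is C8 with its own oxygen and the hydrogen H1 it has received. Counting round C8, H1, C1, C3, O6 and C2 gives a ring of six reacting atoms at the transition state.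

Three things are open. Does the hydrogen travel in a stage of its own, or is there one stage for all four bonds? Where in the stretch of bond change does the transition state come? How high does the energy stand there?

Two conventions come ahead of the numbers: bond orders are Wiberg bond orders in the IAO basis, and what follows is electronic energy at B3LYP-D3(BJ)/def2-SVP in the gas phase wherever nothing else is named, with each barrier counted from the minimum at the reactant end of the path.

Look at the start of the stretch, and there at the distance from H1 to C8 and at the two skeletal bonds on either side of O6 and C2. The calculation gives that 3% into the stretch of the path in which the bonds change, the electronic energy at B3LYP-D3(BJ)/def2-SVP in the gas phase stands at 23.9 kcal/mol above the minimum at the reactant end of the path; C8-H1 is 1.79 Å long (bond order 0.06), C1-H1 is 1.08 Å long (0.90), C3-O6 is 1.53 Å long (0.92), C2-C8 is 1.64 Å long (0.91).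

On the number of stages, the calculation finds that the path has a single stage. As to the location of the saddle point, the transition state comes at 54% of the stretch of the path in which the bonds change, and judged by how far the bond changes have come, the transition state is central. For the two skeletal bonds there, C2-C8 and C3-O6 are about equally far along at the transition state.

Next, look beyond the saddle point. Where does H1 now sit, and how far apart are the three fragments? The calculation gives that 76% into the stretch of the path in which the bonds change, the electronic energy at B3LYP-D3(BJ)/def2-SVP in the gas phase stands at 69.6 kcal/mol above the minimum at the reactant end of the path; C8-H1 is 1.11 Å long (bond order 0.79), C1-H1 is 1.79 Å long (0.08), C3-O6 is 2.18 Å long (0.11), C2-C8 is 2.26 Å long (0.10).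

What remains is the height of the saddle point. For the path itself the calculation gives a barrier of 82.3 kcal/mol in electronic energy above the minimum at the reactant end of the path at B3LYP-D3(BJ)/def2-SVP in the gas phase. On the same geometries, the second calculation gives a barrier of 90.4 kcal/mol in electronic energy above the minimum at the reactant end of the path at ωB97M-V/def2-TZVP//B3LYP-D3(BJ)/def2-SVP in the gas phase.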